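On seeing the two structures, the forecaster thought of a ring closure between a four-carbon chain bearing a methylthio group and the carbon-carbon double bond of an enal. The reaction as drawn is `CS/[CH:7]=[CH:2]/[CH:8]=[CH2:9].O=C[CH:1]=[CH2:3]>>CS[C@H:7]1[CH:2]=[CH:8][CH2:9][C@@H:1](C=O)[CH2:3]1`. What can be read off the drawing is plain enough. C9-C1 forms and C7-C3 forms, so a six-membered ring closes. C8-C2 rises to a double bond, while C9-C8, C2-C7 and C1-C3 each drop to a single bond. In the product the methylthio group stands on C7 and the aldehyde group on C1, with C3 between them.

The forecaster reasoned that the methylthio group would push electron density toward C9, at the other end of the chain. It reasoned likewise that the aldehyde group would leave C3 as the site of the enal hungriest for electrons. To the forecaster, the pairing of ends drawn here was therefore a mismatch, since the best pairing would have joined C9 to C3. The forecaster concluded that the sulfur substituent would help the barrier only in part, and it expected a value somewhat under that of an unsubstituted pair of this kind. On geometry, the forecaster argued that the bond to C3 should be the tighter of the two, since charge would pass most readily from the chain to that carbon. The bond from C9 to C1 was expected to stay longer. The forecaster judged that neither molecule would be strongly polarised toward this pairing, so that the difference between the two lengths should remain moderate. With both contacts still open and the pi bonds already shifting, the forecaster pictured a central transition state.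

Now to the calculation, and to names for the two molecules: partner A is `[CH2:9]=[CH:8]/[CH:2]=[CH:7]/SC`, which bears C2, C7, C8 and C9, and partner B is `[CH2:3]=[CH:1]C=O`, which bears C1 and C3. The saddle point that was located is endo, with the enal s-cis, and its reacting atoms form a ring of six atoms; it carries a single imaginary frequency of 468i cm-1. The geometry comes before any energy. The optimised structure has C9-C1 at 2.35 Å at the transition state. The forecast of 2.38 Å for C9-C1 was 0.03 Å too long, which counts as a hit. The other new contact appears as C7-C3 at 2.12 Å. For this second length, the forecast of 2.20 Å for C7-C3 was 0.08 Å too long, which counts as a hit. Set side by side, C9-C1 at the transition state, 2.35 Å, is longer than C7-C3, 2.12 Å.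

The frontier orbitals of the separate molecules bear on the direction of charge flow: the gap from the HOMO of partner A to the LUMO of partner B at B3LYP-D3(BJ)/def2-SVP, 3.5 eV, is smaller than the gap from the HOMO of partner B to the LUMO of partner A at B3LYP-D3(BJ)/def2-SVP, 6.3 eV. A convention is needed for what comes next: bond orders are Wiberg bond orders in the IAO basis and charges are IAO charges, at B3LYP-D3(BJ)/def2-SVP. At the saddle point, partner A has given up 0.12 e of charge at the transition state.

The height of the barrier is the next question, and it too needs a convention: energies are given in enthalpy at PBE0-D3(BJ)/def2-TZVP//B3LYP-D3(BJ)/def2-SVP in the gas phase, unless something else is named, and a barrier is counted from the separated molecules. A decomposition of the electronic energy at the saddle point is available. In it, the electronic distortion energy of partner A at B3LYP-D3(BJ)/def2-SVP in the gas phase, 19.6 kcal/mol, is larger than that of partner B, 10.8 kcal/mol. Against these two costs stands an electronic interaction energy of -20.1 kcal/mol between the two distorted partners at the transition state at B3LYP-D3(BJ)/def2-SVP in the gas phase. The choice of functional and basis set matters for the enthalpy, and two examples mark the spread. One method yields a 22.6 kcal/mol barrier in enthalpy above the separated molecules at B3LYP/6-31G(d)//B3LYP-D3(BJ)/def2-SVP in the gas phase. Another yields a 16.9 kcal/mol barrier in enthalpy above the separated molecules at M06-2X/def2-TZVP//B3LYP-D3(BJ)/def2-SVP in the gas phase. The surroundings have been varied as well: going from the gas phase to the SMD (solvation model based on density) continuum model of acetonitrile at B3LYP-D3(BJ)/def2-SVP, in electronic energy, moves the barrier, counted from the separated molecules, by 0.5 kcal/mol, which counts as about the same. The product side is reached with a -41.5 kcal/mol reaction energy in enthalpy between the separate, relaxed molecules of the two sides at PBE0-D3(BJ)/def2-TZVP//B3LYP-D3(BJ)/def2-SVP in the gas phase. At the reference method of this discussion the calculation finds a 12.8 kcal/mol barrier in enthalpy above the separated molecules at PBE0-D3(BJ)/def2-TZVP//B3LYP-D3(BJ)/def2-SVP in the gas phase. The blind forecast of 14.5 kcal/mol for the barrier in enthalpy above the separated molecules at PBE0-D3(BJ)/def2-TZVP//B3LYP-D3(BJ)/def2-SVP in the gas phase was 1.7 kcal/mol too high, which counts as a hit.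

What remains is the place of the saddle point along the path, which the bond orders address. Along the path the bonds change in one stage. For the two new bonds, C9-C1 stands at 29% of its change in bond order at the transition state, and C7-C3 stands at 44% of its change in bond order. Over the pair, the two forming bonds have made 36% of their change in bond order on average. As to the character of the saddle point, the blind forecast that the transition state would be central does not hold: this is an early transition state.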